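How far off was a forecast made from the structures alone for this step?

Let us start with what the forecaster could see: the drawn structures and the bonds that change. Every number of the calculation stayed hidden from it. The structures were these: `C[C:4]#[N+:3][CH2-:8].C/[CH:1]=[CH:9]/CC#N>>C[C:4]1=[N:3][CH2:8][C@@H:1](C)[C@@H:9]1CC#N`. As drawn, from left to right, this step is a 1,3-dipolar cycloaddition of a nitrile ylide to an alkene. Partner A is `[CH2-:8][N+:3]#[C:4]C`, which bears N3, C4 and C8, and partner B is `C/[CH:1]=[CH:9]/CC#N`, which bears C1 and C9.

Read the drawing slowly. In partner A, N3 stands between C4 and C8, and C4 carries a methyl group. In partner B, C1 and C9 are the two ends of the double bond. C1 carries a methyl group and C9 a cyanomethyl group. Two bonds form, C4-C9 and C8-C1, while C9-C1 drops to a single bond and N3-C4 drops from a triple to a double bond. The product holds a five-membered ring.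

The forecaster judged nitrile ylides to be very reactive dipoles, and it expected a strongly exothermic addition. It concluded that the transition state should come early and that both forming bonds should still be long there. The forecaster reasoned that the barrier above the complex should include the cost of organizing two partners into a cyclic arrangement. It reasoned that the internal alkene should push the barrier up and that the high reactivity of the dipole should keep it down. The forecaster guessed a value for the barrier and a length for each forming bond.

Now to the calculation, and to the geometry of the saddle point. Take C4-C9, whose end point is C4-C9 at 1.53 Å at the product end of the path; the optimised saddle point has C4-C9 at 2.43 Å at the transition state. The forecast of 2.28 Å for C4-C9 turned out 0.15 Å too short, which counts as a hit. The other new bond ends at C8-C1 at 1.55 Å at the product end of the path, and the same structure has C8-C1 at 2.45 Å at the transition state. The forecast of 2.40 Å for C8-C1 turned out 0.05 Å too short, which counts as a hit.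

Lengths leave one question open, and it needs a convention: the charges are IAO charges and the bond orders are of Wiberg's kind, in the IAO basis, at B3LYP-D3(BJ)/def2-SVP. How far have the two new bonds come at the saddle point? The structure has C4-C9 with a bond order of 0.24 at the transition state and C8-C1 with a bond order of 0.25. Inside the two partners, the calculation has C9-C1 with a bond order of 1.65 and C8-N3 with a bond order of 1.44. Now measure the new bonds against their end points: C4-C9 has covered 24% of the way to its product bond order, and C8-C1 has covered 26% of the way to its product bond order. The two forming bonds have made 25% of their change in bond order on average, with a synchronicity of 0.97 at the transition state. The blind forecast that the transition state would be early holds: the saddle point is early.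

What about the four atoms that join up? On C4 the calculation has a charge of -0.08 e on C4 at the reactant end of the path and a charge of 0.04 e on C4 at the transition state. C8 carries a charge of -0.28 e on C8 at the reactant end of the path and a charge of -0.24 e on C8 at the transition state. Over on partner B, C9 has a charge of -0.14 e on C9 at the reactant end of the path and a charge of -0.16 e on C9 at the transition state. Its neighbour C1 has a charge of -0.12 e on C1 at the reactant end of the path and a charge of -0.16 e on C1 at the transition state.

That leaves the energies, and they need a convention of their own: unless the sentence names something else, read every energy as free energy (low modes after Grimme, 1 atm) at ωB97M-V/def2-TZVP on geometries from B3LYP-D3(BJ)/def2-SVP in the gas phase and every barrier as measured from the complex of the two partners. Across the whole step the calculation has a reaction energy of -62.6 kcal/mol at ωB97M-V/def2-TZVP//B3LYP-D3(BJ)/def2-SVP in the gas phase, in free energy (low modes after Grimme, 1 atm), between the minima at the two ends of the path. Then comes the price of bending each partner into its saddle-point shape. The electronic distortion energy of partner B at B3LYP-D3(BJ)/def2-SVP in the gas phase, 7.0 kcal/mol, is smaller than that of partner A, 11.5 kcal/mol. Against that stands an electronic interaction energy of -15.5 kcal/mol between the two distorted partners at the transition state at B3LYP-D3(BJ)/def2-SVP in the gas phase. The 11.5 kcal/mol of electronic energy to distort partner A, the 7.0 kcal/mol of electronic energy to distort partner B and the electronic interaction energy of -15.5 kcal/mol between them add up to the barrier of 3.0 kcal/mol in electronic energy above the separated molecules at B3LYP-D3(BJ)/def2-SVP in the gas phase. What remains is a barrier of 13.7 kcal/mol at ωB97M-V/def2-TZVP//B3LYP-D3(BJ)/def2-SVP in the gas phase, in free energy (low modes after Grimme, 1 atm), above the complex of the two partners. The blind forecast of 17.0 kcal/mol for the barrier in free energy (low modes after Grimme, 1 atm) above the complex of the two partners at ωB97M-V/def2-TZVP//B3LYP-D3(BJ)/def2-SVP in the gas phase turned out 3.3 kcal/mol too high.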